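Bonds to track in `C[C:1]1=[CH:7][C@H:3](C(F)F)[O:9]1>>C[C:1](/[CH:7]=[CH:3]/C(F)F)=[O:9]`: O9-C3 breaks, O9-C1 rises to a double bond, C7-C3 rises to a double bond, and C1-C7 drops to a single bond. As drawn, from left to right, this step is a four-electron ring opening of a 2H-oxete.

Reactant first, for later me. It is a four-membered ring of O9, C1, C7 and C3, joined in that order, and C3 is attached to O9 as well. The one double bond of the ring is C1-C7. The ring is a cyclic enol ether: the oxygen O9 is attached directly to the alkene carbon C1. C1 also carries a methyl group. C7 carries one hydrogen beyond its two ring neighbours. C3 is the saturated ring carbon: it bears one hydrogen and a difluoromethyl group, and it is the one stereocentre of the molecule, drawn with a defined configuration.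

Bookkeeping: one bond breaks, and no pair of atoms that stood apart in the reactant gets bonded. The other three changes are changes of order along the chain O9, C1, C7, C3. One molecule goes in and one comes out, with the same atoms on both sides. The methyl group stays on C1 and the difluoromethyl group stays on C3.

The product is an open-chain enone. New in it are the ketone at C1, with O9 as its carbonyl oxygen, and the double bond between C7 and C3, drawn trans, with the acetyl group and the difluoromethyl group on opposite sides. C3 is now an alkene carbon, and the stereocentre is gone.

On geometries from B3LYP-D3(BJ)/def2-SVP throughout: electronic energies in the gas phase, with barriers from the reactant at its lowest located minimum. -3.0 kcal/mol: by so much this step's barrier moves from M06-2X/def2-TZVP, 34.8 kcal/mol, to ωB97M-V/def2-TZVP, 31.8 kcal/mol. Eight of ten of the 206 steps of its class computed alike show a move between -3.1 kcal/mol and -2.3 kcal/mol, with a median of -2.7 kcal/mol: this step lies inside that span. In eight of ten or more of these steps the class's median, added to the barrier at M06-2X/def2-TZVP, gave the barrier at ωB97M-V/def2-TZVP to within 0.4 kcal/mol: on a next step of the class computed alike allow for that much. For this step the sum is 32.1 kcal/mol and the barrier at ωB97M-V/def2-TZVP 31.8 kcal/mol: 0.3 kcal/mol apart, within the allowance.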